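`C[N-:6][N+:5]#[C:9]C(F)(F)F.C/[CH:2]=[CH:8]/C`

The reactant `C[N-:6][N+:5]#[C:9]C(F)(F)F` bears a trifluoromethyl group on C9 and a methyl group on N6. It meets an alkene, and in both reactions C8 of that alkene carries a methyl group. The one difference stands on C2: a methyl group in `C/[CH:2]=[CH:8]/C`, a formyl group in `C/[CH:8]=[CH:2]/C=O`. C2 is itself a reacting atom: the new bond C9-C2 forms on it, and the new bond N6-C8 forms on its neighbour C8. The product holds a ring of five atoms.

What could a group on such an atom be expected to do? The forecaster reasoned that the trifluoromethyl group would pull electron density out of its molecule. It reasoned that the best partner would then be an electron-rich alkene. On that count alone the methyl member should look like the better match. The forecaster argued that the formyl group would conjugate with the double bond and make the alkene easier to bend at the forming bonds. It thought that the formyl group would also lower the alkene's empty orbital and open a second stabilizing interaction. The forecaster assumed that the s-cis arrangement would carry a penalty. It judged that the formyl group should still prevail only moderately because the trifluoromethyl-bearing reactant would not want an electron-poor alkene. The forecaster expected the formyl member to have the lower barrier by a moderate gap.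

Energies are given in electronic energy at ωB97M-V/def2-TZVP//B3LYP-D3(BJ)/def2-SVP in the gas phase, unless something else is named, and a barrier is counted from the separated molecules. On the direction, the blind forecast that the formyl member would have the lower barrier holds: the barrier in electronic energy above the separated molecules at ωB97M-V/def2-TZVP//B3LYP-D3(BJ)/def2-SVP in the gas phase for the formyl member, 4.7 kcal/mol, is lower than that for the methyl member, 7.3 kcal/mol. The blind forecast of 2.0 kcal/mol for the gap by which the formyl member would lie below the other, both barriers taken in electronic energy above the separated molecules at ωB97M-V/def2-TZVP//B3LYP-D3(BJ)/def2-SVP in the gas phase, came out 0.6 kcal/mol too small, which counts as a hit. Going from the methyl group to the formyl group on C2, the barrier in electronic energy above the separated molecules at ωB97M-V/def2-TZVP//B3LYP-D3(BJ)/def2-SVP in the gas phase of the formyl member lies 2.6 kcal/mol below that of the methyl member.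

Two energies leave open what the atoms are doing at the saddle point, and that has to be known next. The changed group stands on C2. The bond to ask about now is C9-C2. C9-C2 at the transition state of the methyl member, 2.24 Å, is shorter than that bond at the transition state of the formyl member, 2.42 Å. What of the other new bond, N6-C8? N6-C8 at the transition state of the methyl member, 2.62 Å, is longer than that bond at the transition state of the formyl member, 2.29 Å.

How far have the two forming bonds come? Bond orders are Wiberg bond orders in the IAO basis, at B3LYP-D3(BJ)/def2-SVP. The mean share of their change in bond order that the two forming bonds have made at the transition state of the methyl member, 21%, and that at the transition state of the formyl member, 22%, are about the same. And their place along the path? The transition state is early in both members. How evenly do the two bonds change? The synchronicity at the transition state of the formyl member, 0.88, is larger than that at the transition state of the methyl member, 0.75. Where does the step end? The reaction energy in electronic energy between the separate, relaxed molecules of the two sides at ωB97M-V/def2-TZVP//B3LYP-D3(BJ)/def2-SVP in the gas phase for the methyl member, -75.4 kcal/mol, is lower than that for the formyl member, -69.8 kcal/mol. One more comparison of barriers remains. The barrier in electronic energy above the separated molecules at B3LYP-D3(BJ)/def2-SVP in the gas phase for the methyl member, 2.1 kcal/mol, is higher than that for the formyl member, -0.5 kcal/mol.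

Does the C9-C2 distance at the transition state go along with the barrier here?

In this pair the lower barrier in electronic energy above the separated molecules at ωB97M-V/def2-TZVP//B3LYP-D3(BJ)/def2-SVP in the gas phase goes with the longer C9-C2 distance at the transition state.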